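`COC(=O)OC[C@:2]1([N:9](C)C)[N:5]=[N:3]1`

Notes on this one, substituents first. C2 carries two groups outside its ring. One is a dimethylamino group, attached through N9, which bears the two methyl groups. The other is a methylene, and that methylene is bonded to an oxygen of a methyl carbonate group, so the carbonyl carbon stands two atoms away from the methylene carbon. The ring of the reactant has three atoms. C2 is its carbon; N3 and N5 are its nitrogens, joined to each other by a double bond, and each has a single bond to C2. No formal charge is drawn on either side. The step as drawn: `COC(=O)OC[C@:2]1([N:9](C)C)[N:5]=[N:3]1>>COC(=O)OC[C:2][N:9](C)C.[N:5]#[N:3]`. As drawn, from left to right, this step is a loss of dinitrogen from a diazirine to a carbene. Two bonds break, C2-N5 and C2-N3, and no new bond between separate atoms is drawn. New on the right: C2 is a carbene carbon with two substituents, N9 and the methylene, and N5 and N3 make up a separate dinitrogen molecule, with a triple bond between them. Geometries from B3LYP-D3(BJ)/def2-SVP; on them electronic energies in the gas phase, barriers from the reactant at its lowest located minimum. +3.0 kcal/mol: by so much this step's barrier moves from B3LYP-D3(BJ)/def2-SVP, 14.5 kcal/mol, to ωB97M-V/def2-TZVP, 17.5 kcal/mol. For that change the class's median is +1.5 kcal/mol over 57 steps computed alike; eight of ten lie between -0.2 kcal/mol and +2.7 kcal/mol; this step lies over the upper end of that span. Here the allowance outweighs the class's median move, +1.5 kcal/mol; for a next step computed alike expect the barrier at ωB97M-V/def2-TZVP within 1.7 kcal/mol of its barrier at B3LYP-D3(BJ)/def2-SVP plus the class's median: of the steps counted, eight of ten or more bear that out. With nothing added this step's barrier at B3LYP-D3(BJ)/def2-SVP lies 3.0 kcal/mol from the one at ωB97M-V/def2-TZVP; the class's median brings it to 16.0 kcal/mol, which is 1.5 kcal/mol off: within the allowance; the allowance is the greater distance from the median to an end of the span, so a step past the end nearer the median may still lie within it. This step is one of the 57 steps counted.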